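Start with the drawing and read it with me: `c1ccc([N-:9][N+:5]#[CH:2])cc1.CC(=O)[C:8](C)=[CH2:6]>>CC(=O)[C@@:8]1(C)[CH:2]=[N:5][N:9](c2ccccc2)[CH2:6]1`. Which groups sit on the reacting atoms? C2 carries one hydrogen and N9 carries the phenyl ring. On the alkene, C6 is a methylene end, while C8 bears a methyl group and an acetyl group. Two bonds form, C2-C8 and N9-C6, and a ring of five atoms closes.

What changes in the second reaction? The acetyl group on C8 gives way to a methyl group, and the alkene becomes `C=C(C)C`. You are therefore changing a group on an atom that gains a bond.

What would you expect from the structures alone? The forecaster reasoned that the acetyl group should pull down the empty orbital of the alkene and make C6 a good target for N9. The two methyl groups of the other alkene should push that orbital up. The forecaster judged the pairing of C2 with the carbon next to the carbonyl group to be less than ideal, and it expected that to moderate the effect. The forecaster expected the acetyl member to have the lower barrier, and it guessed a size for the gap as well.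

The ground rules for the energies come now: the level is ωB97M-V/def2-TZVP//B3LYP-D3(BJ)/def2-SVP in the gas phase, the energies are given in electronic energy and a barrier is counted from the separated molecules, unless something else is named. On the direction, the blind forecast that the acetyl member would have the lower barrier holds: the barrier in electronic energy above the separated molecules at ωB97M-V/def2-TZVP//B3LYP-D3(BJ)/def2-SVP in the gas phase for the methyl member, 10.4 kcal/mol, is higher than that for the acetyl member, 4.4 kcal/mol. The blind forecast of 2.5 kcal/mol for the gap by which the acetyl member would lie below the other, both barriers taken in electronic energy above the separated molecules at ωB97M-V/def2-TZVP//B3LYP-D3(BJ)/def2-SVP in the gas phase, came out 3.5 kcal/mol too small. Set side by side, the barrier in electronic energy above the separated molecules at ωB97M-V/def2-TZVP//B3LYP-D3(BJ)/def2-SVP in the gas phase of the acetyl member lies 6.0 kcal/mol below that of the methyl member.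

Now you can look at the transition states. Bond orders are Wiberg bond orders in the IAO basis, at B3LYP-D3(BJ)/def2-SVP. Where does each one stand on the path? The transition state is early in both members.

Begin at C8, the atom with the varied group: the acetyl member has a C2-C8 distance of 2.32 Å at the transition state of the acetyl member, and the methyl member has a C2-C8 distance of 2.29 Å at the transition state of the methyl member. Then go to C6, the methylene end: N9-C6 at the transition state of the acetyl member, 2.35 Å, is shorter than that bond at the transition state of the methyl member, 2.46 Å. How evenly do the two bonds move in the acetyl member? At the transition state of the acetyl member, N9-C6 and C2-C8 are about equally far along. Now compare the members on bond order: the two members are about the same in the share of its change in bond order that C2-C8 has made and the share of its change in bond order that N9-C6 has made, all at the transition state.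

How does the step end? The reaction energy in electronic energy between the separate, relaxed molecules of the two sides at ωB97M-V/def2-TZVP//B3LYP-D3(BJ)/def2-SVP in the gas phase for the methyl member, -66.8 kcal/mol, is lower than that for the acetyl member, -65.5 kcal/mol.

Does the barrier go with a distance at the transition state in this pair?

In this pair the lower barrier in electronic energy above the separated molecules at ωB97M-V/def2-TZVP//B3LYP-D3(BJ)/def2-SVP in the gas phase goes with the shorter N9-C6 distance at the transition state.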